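As drawn: `CCCc1c(C(=O)N(C[CH:6]=[CH2:8])c2[c:4]c(ccc2C)S(C)(=O)=O)cnn1-c1ccccc1>>O=S(=O)(C)c1[c:4]2c(N(C[C@H:6]2[CH2:8])C(c2cnn(-c3ccccc3)c2CCC)=O)c(cc1)C`. C4 is the radical carbon of the aryl ring. It sits between the ring carbon bearing the amide nitrogen and the ring carbon bearing the methylsulfonyl group. A methyl group stands on the other ring carbon next to the nitrogen-bearing carbon. The amide nitrogen carries the allyl group, whose internal carbon is C6 and whose terminal methylene carbon is C8. As drawn, the step is a closure of a five-membered ring by an aryl radical on an allyl group. C6-C4 forms and C8-C6 turns into a single bond, which puts the radical on C8.

From these structures one would expect a very reactive radical. The forecaster reasoned that the unpaired electron lay in an in-plane orbital with much s character. It reasoned that the new aryl-to-carbon bond would be strong. The forecaster pictured the aryl ring twisted against the amide plane, with the allyl arm above the ring plane. It argued that the arm would have to rotate towards the plane of the radical orbital. It assumed that the lost rotational freedom of the arm should add a penalty to the free energy barrier. The forecaster judged that a closure over such a short tether should be very fast. It expected the forming C6-C4 bond to be long in an early transition state, but it reasoned that the tether should tighten that bond slightly against intermolecular cases.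

Now the transition state. The computed saddle point shows C6-C4 at 2.30 Å at the saddle point, against C6-C4 measuring 1.53 Å at the path's product end. The blind guess of 2.32 Å for C6-C4 at the saddle lay 0.02 Å too long. For the two alkene carbons the three pictures give C8-C6 measuring 1.33 Å at the reactant end of the path, C8-C6 measuring 1.35 Å in the transition structure and C8-C6 measuring 1.48 Å at the end of the path.

On to the energies. A neural network potential named OrbMol v2 provided energies and geometries. Gas-phase free energy (low modes treated after Grimme, at 298 K and 1 atm) is meant, measured from the starting minimum. This closure has a barrier that comes to 2.6 kcal/mol. The blind forecast of 7.0 kcal/mol for the barrier came out 4.4 kcal/mol too high. For the closed ring the computation finds a -28.9 kcal/mol reaction energy from the first minimum to the last. The path began from one starting conformer. The potential imitates ωB97M-V/def2-TZVPD.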